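`Br/[CH:9]=[CH:5]/[CH:7]=[CH2:2].O=C[C:8](Br)=[CH2:4]`

I start with the bonds. C2-C8 forms. C9-C4 forms. Those are the two new bonds, and they join the diene `[CH2:2]=[CH:7]/[CH:5]=[CH:9]/Br` to its partner `[CH2:4]=[C:8](Br)C=O`. Inside the diene, C2-C7 drops to a single bond, C5-C9 drops to a single bond, and C7-C5 rises to a double bond. In the partner, C8-C4 drops to a single bond. The product `O=C[C@:8]1(Br)[CH2:2][CH:7]=[CH:5][C@@H:9](Br)[CH2:4]1` is a ring of six carbons. C8 carries a bromine and the aldehyde group. C9 carries the other bromine. At the transition state the reacting atoms form a ring of six atoms, exo, with the diene s-cis.

Now the questions. How high is the barrier? In which kind of energy? Counted from where? I fix a convention before any value: the level is ωB97M-V/def2-TZVP//B3LYP-D3(BJ)/def2-SVP in the gas phase and the energies are given in electronic energy, unless something else is named; a barrier is counted from the separated molecules.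

With that fixed, the calculation finds a barrier in electronic energy above the separated molecules at ωB97M-V/def2-TZVP//B3LYP-D3(BJ)/def2-SVP in the gas phase that comes to 17.6 kcal/mol. That is the bare electronic value. I go on, one kind of energy at a time.

Zero-point energy comes next, and the saddle point then has a barrier in electronic energy with zero-point energy above the separated molecules at ωB97M-V/def2-TZVP//B3LYP-D3(BJ)/def2-SVP in the gas phase that comes to 19.2 kcal/mol. Then enthalpy, where I get a barrier in enthalpy above the separated molecules at ωB97M-V/def2-TZVP//B3LYP-D3(BJ)/def2-SVP in the gas phase that comes to 18.5 kcal/mol. Then free energy, and here the computed answer is a barrier in free energy (harmonic, 1 atm) above the separated molecules at ωB97M-V/def2-TZVP//B3LYP-D3(BJ)/def2-SVP in the gas phase that comes to 32.4 kcal/mol.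

What about the soft vibrations? In the treatment after Grimme, the entropy of every vibration is placed between that of a harmonic oscillator and that of a free rotor, closer to the rotor the softer the vibration is, while zero-point energy and enthalpy stay harmonic. Treated this way, the step shows a barrier in free energy (low modes after Grimme, 1 atm) above the separated molecules at ωB97M-V/def2-TZVP//B3LYP-D3(BJ)/def2-SVP in the gas phase that comes to 33.1 kcal/mol.

What does the standard state do? With the harmonic treatment I find a barrier in free energy (harmonic, 1 M) above the separated molecules at ωB97M-V/def2-TZVP//B3LYP-D3(BJ)/def2-SVP in the gas phase that comes to 30.5 kcal/mol. With the Grimme treatment it is a barrier in free energy (low modes after Grimme, 1 M) above the separated molecules at ωB97M-V/def2-TZVP//B3LYP-D3(BJ)/def2-SVP in the gas phase that comes to 31.2 kcal/mol.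

Now the starting point of the count. The two partners form a complex, and that is a zero of its own. From there the same saddle point has a barrier in electronic energy above the complex of the two partners at ωB97M-V/def2-TZVP//B3LYP-D3(BJ)/def2-SVP in the gas phase that comes to 19.4 kcal/mol. In free energy the complex gives a barrier in free energy (harmonic, 1 atm) above the complex of the two partners at ωB97M-V/def2-TZVP//B3LYP-D3(BJ)/def2-SVP in the gas phase that comes to 23.3 kcal/mol. How far apart do the two zeros lie at the level of the geometry? There, counted from the complex of the two partners the barrier in electronic energy at B3LYP-D3(BJ)/def2-SVP in the gas phase is 3.9 kcal/mol higher than counted from the separated molecules. The depth of the complex is no sharp number here: in a double-zeta basis close partners borrow each other's basis functions, and that lowers both the complex and the transition state by a few kcal/mol against the separated molecules.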